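`COc1ccccc1[N+:9]([CH-:6][C:1](OC)=[CH2:2])=[CH2:4]`

C4-C2 is the one bond that has to be made in `COc1ccccc1[N+:9]([CH-:6][C:1](OC)=[CH2:2])=[CH2:4]>>COc1ccccc1[N:9]1[CH:6]=[C:1](OC)[CH2:2][CH2:4]1`, and no atom has to leave. N9-C4 drops to a single bond, C1-C2 drops to a single bond, and C6-C1 rises to a double bond. Reading the drawing, the reactant carries a positive nitrogen next to a negative carbon, with an ortho-methoxyphenyl group on that nitrogen and a methoxy group on C1. The product is a neutral five-membered ring containing one nitrogen.

The step drawn here, read from left to right, is a 1,5-electrocyclisation of a C-vinyl azomethine ylide.

For anyone planning to run this, the open questions are plain. How high is the climb? What happens to that figure on the way from bare electronic energy to free energy? From which point is it counted? And where does the step land?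

For a start, energies are given in electronic energy at ωB97M-V/def2-TZVP//B3LYP-D3(BJ)/def2-SVP in the gas phase and a barrier is counted from the reactant at its lowest located minimum, unless something else is named. On that footing the step faces a barrier that comes to 9.8 kcal/mol above the reactant at its lowest located minimum, in electronic energy at ωB97M-V/def2-TZVP//B3LYP-D3(BJ)/def2-SVP in the gas phase.

Now for the kinds of energy, one at a time. Zero-point motion comes in first, and the step shows a barrier that comes to 10.0 kcal/mol above the reactant at its lowest located minimum, in electronic energy with zero-point energy at ωB97M-V/def2-TZVP//B3LYP-D3(BJ)/def2-SVP in the gas phase. At B3LYP-D3(BJ)/def2-SVP in the gas phase, electronic energy with zero-point energy in place of electronic energy moves the barrier, counted from the reactant at its lowest located minimum, by 0.2 kcal/mol: the two values count as about the same. Enthalpy is the next stop, with a barrier that comes to 9.3 kcal/mol above the reactant at its lowest located minimum, in enthalpy at ωB97M-V/def2-TZVP//B3LYP-D3(BJ)/def2-SVP in the gas phase. At B3LYP-D3(BJ)/def2-SVP in the gas phase, enthalpy in place of electronic energy moves the barrier, counted from the reactant at its lowest located minimum, by 0.5 kcal/mol: the two values count as about the same. The harmonic free energy brings a barrier that comes to 11.2 kcal/mol above the reactant at its lowest located minimum, in free energy (harmonic, 1 atm) at ωB97M-V/def2-TZVP//B3LYP-D3(BJ)/def2-SVP in the gas phase. At B3LYP-D3(BJ)/def2-SVP in the gas phase, free energy (harmonic, 1 atm) in place of electronic energy raises the barrier, counted from the reactant at its lowest located minimum, by 1.4 kcal/mol. Treating the low modes after Grimme gives a barrier that comes to 10.7 kcal/mol above the reactant at its lowest located minimum, in free energy (low modes after Grimme, 1 atm) at ωB97M-V/def2-TZVP//B3LYP-D3(BJ)/def2-SVP in the gas phase. At B3LYP-D3(BJ)/def2-SVP in the gas phase, free energy (low modes after Grimme, 1 atm) in place of electronic energy moves the barrier, counted from the reactant at its lowest located minimum, by 0.9 kcal/mol: the two values count as about the same.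

The standard state of a free energy for a dissolved species is the reference concentration at which every species is taken to stand. With that reference, the harmonic treatment shows a barrier that comes to 11.2 kcal/mol above the reactant at its lowest located minimum, in free energy (harmonic, 1 M) at ωB97M-V/def2-TZVP//B3LYP-D3(BJ)/def2-SVP in the gas phase, and the low-mode treatment shows a barrier that comes to 10.7 kcal/mol above the reactant at its lowest located minimum, in free energy (low modes after Grimme, 1 M) at ωB97M-V/def2-TZVP//B3LYP-D3(BJ)/def2-SVP in the gas phase.

That leaves the starting point. One molecule reacts here, with no partner. A second starting point is on offer all the same. From there the step faces a barrier that comes to 8.3 kcal/mol above the minimum at the reactant end of the path, in electronic energy at ωB97M-V/def2-TZVP//B3LYP-D3(BJ)/def2-SVP in the gas phase.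

Where does this lead? The step has a reaction energy that comes to -42.8 kcal/mol between the minima at the two ends of the path, in electronic energy at B3LYP-D3(BJ)/def2-SVP in the gas phase. The step also has a reaction energy that comes to -47.1 kcal/mol between the minima at the two ends of the path, in electronic energy at ωB97M-V/def2-TZVP//B3LYP-D3(BJ)/def2-SVP in the gas phase.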